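`C/[N+:1]([O-:6])=[CH:7]/c1ccccc1F.[CH:9]#[CH:3]`

What happens to this ring closure when the group on C7 is swapped, and where in the reaction does the difference appear?

Good question. Let's begin with the single change: C7 carries a 2-fluorophenyl group in one member and an acetyl group in the other. Nothing else differs between the two structures. Take the 2-fluorophenyl member as drawn: `C/[N+:1]([O-:6])=[CH:7]/c1ccccc1F.[CH:9]#[CH:3]>>C[N:1]1[O:6][CH:3]=[CH:9][C@@H:7]1c1ccccc1F`. In the acetyl member, the starting molecule is `CC(=O)/[CH:7]=[N+:1](/C)[O-:6]`, and its partner is again `C#C`.

Now read the drawing. Two bonds form, C7-C9 and O6-C3, and they close a ring of five atoms: N1, O6, C3, C9 and C7. As drawn, C7-N1 drops to a single bond, and the triple bond C9-C3 becomes a double bond. The changed group stands directly on C7, an atom that gains a new bond.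

That leaves several questions open. How high is the barrier in each member? How does each new bond look at the transition state? What charge sits on C7 there? Where does each step end?

Let's settle the ground rules for the energies: the level is ωB97M-V/def2-TZVP//B3LYP-D3(BJ)/def2-SVP in the gas phase, the energies are given in electronic energy and a barrier is counted from the separated molecules, unless something else is named. Computed for this pair, going from the acetyl member to the 2-fluorophenyl member raises the barrier in electronic energy above the separated molecules at ωB97M-V/def2-TZVP//B3LYP-D3(BJ)/def2-SVP in the gas phase by 3.3 kcal/mol, from 12.0 kcal/mol to 15.3 kcal/mol.

Next, we look inside the two transition states, and here the charges are IAO charges and the bond orders are of Wiberg's kind, in the IAO basis, at B3LYP-D3(BJ)/def2-SVP. In each member the reacting atoms form a ring of five atoms, and the transition state is early in both members. In the acetyl member the transition state is s-trans: the carbonyl group on C7 has its oxygen on the side of its bond to C7 away from the double bond C7-N1.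

Take C7-C9, the new bond on the atom with the changed group, and then O6-C3 at the oxygen. In the optimised structures, the two members are about the same in the C7-C9 distance, the O6-C3 distance, the charge on O6, the charge on C9 and the charge on C3, all at the transition state.

What about the atom that carries the group? At C7, the charge on C7 at the transition state of the acetyl member, -0.09 e, is more negative than that at the transition state of the 2-fluorophenyl member, -0.03 e.

Now follow each step to its end, the finished five-membered ring. The calculation finds that the reaction energy in electronic energy between the separate, relaxed molecules of the two sides at ωB97M-V/def2-TZVP//B3LYP-D3(BJ)/def2-SVP in the gas phase for the acetyl member, -50.4 kcal/mol, is lower than that for the 2-fluorophenyl member, -47.6 kcal/mol.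

And how far does the effect on the barrier hang on the level? Here, the barrier in electronic energy above the separated molecules at B3LYP-D3(BJ)/def2-SVP in the gas phase for the 2-fluorophenyl member, 11.5 kcal/mol, is higher than that for the acetyl member, 8.6 kcal/mol.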